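As drawn, the ylide `C/[N+:4]([CH2-:2])=[CH:7]/[C:3](C)=[O:9]` has a methylene end C2 with the formal negative charge, a nitrogen N4 with a methyl group and the formal positive charge, and a carbon C7 that carries the acetyl group through C3. The alkyne `C[C:10]#[C:1]Br` has a bromine on C1 and a methyl group on C10.

Which bonds must be made? C7-C10 forms and C2-C1 forms, so a five-membered ring closes, the double bond N4-C7 drops to a single bond, and the triple bond C10-C1 drops to a double bond in `C[N:4]1[CH2:2][C:1](Br)=[C:10](C)[C@H:7]1[C:3](C)=[O:9]`.

How high would the climb be, judged from the structures alone? The forecaster reasoned that the bromine would help the alkyne only mildly and that the methyl group would get in the way. It reasoned that the acetyl group would steady the ylide, so that giving up this delocalisation should add to the cost. For the reaction energy the forecaster argued that trading two pi bonds for two sigma bonds and cancelling the separated charges should release much energy, which it thought would be tempered by the ring and by lost conjugation.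

A convention comes before any number: energies are given in electronic energy at ωB97M-V/def2-TZVP//B3LYP-D3(BJ)/def2-SVP in the gas phase, unless something else is named, and a barrier is counted from the separated molecules. For this saddle point, in which the acetyl carbonyl group is s-cis to the reacting double bond beside it, the calculation finds a barrier of 6.7 kcal/mol in electronic energy above the separated molecules at ωB97M-V/def2-TZVP//B3LYP-D3(BJ)/def2-SVP in the gas phase. The blind forecast of 13.0 kcal/mol for the barrier in electronic energy above the separated molecules at ωB97M-V/def2-TZVP//B3LYP-D3(BJ)/def2-SVP in the gas phase was 6.3 kcal/mol too high. On the energy of the ring closure, the blind forecast of -46.0 kcal/mol for the reaction energy in electronic energy between the separate, relaxed molecules of the two sides at ωB97M-V/def2-TZVP//B3LYP-D3(BJ)/def2-SVP in the gas phase was 31.9 kcal/mol too high.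

What does the kind of energy do to this number? With vibrations counted at their lowest level there is a barrier of 7.8 kcal/mol in electronic energy with zero-point energy above the separated molecules at ωB97M-V/def2-TZVP//B3LYP-D3(BJ)/def2-SVP in the gas phase, and next comes a barrier of 7.4 kcal/mol in enthalpy above the separated molecules at ωB97M-V/def2-TZVP//B3LYP-D3(BJ)/def2-SVP in the gas phase. The harmonic treatment yields a barrier of 19.4 kcal/mol in free energy (harmonic, 1 atm) above the separated molecules at ωB97M-V/def2-TZVP//B3LYP-D3(BJ)/def2-SVP in the gas phase. With the low modes handled separately, the same saddle point has a barrier of 20.0 kcal/mol in free energy (low modes after Grimme, 1 atm) above the separated molecules at ωB97M-V/def2-TZVP//B3LYP-D3(BJ)/def2-SVP in the gas phase.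

The standard state of a free energy for dissolved species is a fixed concentration of one mole per litre in place of a fixed gas pressure. Referred to it, the computed value is a barrier of 18.1 kcal/mol in free energy (low modes after Grimme, 1 M) above the separated molecules at ωB97M-V/def2-TZVP//B3LYP-D3(BJ)/def2-SVP in the gas phase.

What do other levels give on the same geometries? Side by side, the barrier in electronic energy above the separated molecules in the gas phase, always with the saddle point and the minima on both sides as optimised at B3LYP-D3(BJ)/def2-SVP, comes to 3.0 kcal/mol at B3LYP-D3(BJ)/def2-SVP, 1.4 kcal/mol at B3LYP-D3(BJ)/6-31G(d), 2.8 kcal/mol at PBE0-D3(BJ)/def2-SVP and 6.7 kcal/mol at ωB97M-V/def2-TZVP.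

What does a continuum around the molecules change? For the polar medium, going from the gas phase to the SMD (solvation model based on density) continuum model of acetonitrile at B3LYP-D3(BJ)/def2-SVP, in electronic energy, raises the barrier, counted from the separated molecules, by 1.3 kcal/mol. For the other medium, going from the gas phase to a conductor-like polarizable continuum model of toluene at B3LYP-D3(BJ)/def2-SVP, in electronic energy, raises the barrier, counted from the separated molecules, by 1.1 kcal/mol.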